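The two partners are `[CH3:8][C:5]#[N:7]` and `[NH2:1][C:10]#[CH:9]`. In the nitrile, the methyl carbon C8 carries H8 and is joined to C5, which is triply bonded to the terminal nitrogen N7. In the other molecule an amino group sits directly on an alkyne: N1 carries H1 and is bonded to C10, and C10 is triply bonded to C9, which bears a hydrogen of its own.

The products are `[NH:7]=[C:5]=[CH2:8]` and `[CH2:9]=[C:10]=[NH:1]`, the same molecule twice when the labels are left off. Each partner gives one hydrogen and takes one. C8-H8 breaks and H8-C9 forms, so H8 passes from carbon to carbon. N1-H1 breaks and N7-H1 forms, so H1 passes from nitrogen to nitrogen. In each skeleton the drawn triple bond becomes a double bond and the single bond next to it becomes a double bond as well.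

What holds the two transfers in one event? The reacting atoms N1, H1, N7, C5, C8, H8, C9 and C10 close a ring of eight atoms at the transition state. That leaves these questions open. Do the two hydrogens travel in one stage? Does one of them move before the other? Where on the path does the top lie, and how high is it?

Two conventions are needed for what comes next: bond orders are Wiberg bond orders in the IAO basis and charges are IAO charges, and what follows is electronic energy at B3LYP-D3(BJ)/def2-SVP in the gas phase wherever nothing else is named, with each barrier counted from the complex of the two partners.

On the number of stages, the calculation finds that the path runs in one stage.

Within each transfer, does the old bond let go as the new one closes? For the carbon to carbon transfer, along the path C8-H8 and H8-C9 change together. For the nitrogen to nitrogen transfer, along the path N1-H1 and N7-H1 change together.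

Which hydrogen goes when? Between the two transfers, along the path C8-H8 changes before N1-H1.

The place to look is then the middle of the stretch, with attention to where H8 stands between C8 and C9 and where H1 stands between N1 and N7: at 50% of the stretch of the path in which the bonds change the electronic energy at B3LYP-D3(BJ)/def2-SVP in the gas phase is 42.1 kcal/mol above the complex of the two partners, with H8-C9 at 1.24 Å (bond order 0.62), N7-H1 at 1.65 Å (0.16), C8-H8 at 1.83 Å (0.26), N1-H1 at 1.05 Å (0.71).

Where is the top of the path? In the computed profile the transition state comes at 61% of the stretch of the path in which the bonds change.

How high is it? The climb comes out as a barrier of 43.5 kcal/mol in electronic energy above the complex of the two partners at B3LYP-D3(BJ)/def2-SVP in the gas phase. A single-point energy on the same geometry yields a barrier of 51.7 kcal/mol in electronic energy above the complex of the two partners at ωB97M-V/def2-TZVP//B3LYP-D3(BJ)/def2-SVP in the gas phase.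

What remains is the product end, where the thing to check is the four bonds to hydrogen and the energy of the pair of new molecules still lying side by side: at 98% of the stretch of the path in which the bonds change the electronic energy at B3LYP-D3(BJ)/def2-SVP in the gas phase is 20.5 kcal/mol above the complex of the two partners, with H8-C9 at 1.09 Å (bond order 0.88), N7-H1 at 1.04 Å (0.77), C8-H8 at 2.26 Å (0.02), N1-H1 at 1.67 Å (0.11).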